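`c1c(ccc2c1c(c(o2)-c1n(-c2ccc(cc2)NC(=O)[CH:7]=[CH2:1])nc2c(=O)[nH]nc(c21)N)C)C.C1CC(CCC1)[C:6]#[N+:9][O-:5]`

The forecaster thought of the open terminal carbon C1 on seeing this reaction: `c1c(ccc2c1c(c(o2)-c1n(-c2ccc(cc2)NC(=O)[CH:7]=[CH2:1])nc2c(=O)[nH]nc(c21)N)C)C.C1CC(CCC1)[C:6]#[N+:9][O-:5]>>c1c2oc(c(c2cc(c1)C)C)-c1n(nc2c1c(n[nH]c2=O)N)-c1ccc(NC([C@H:7]2[CH2:1][C:6](C3CCCCC3)=[N:9][O:5]2)=O)cc1`. In kind, the step is a cycloaddition of a nitrile oxide to a terminal alkene. In the reactants C1 and C7 are joined by the alkene double bond, C7 carries the amide carbonyl, and C6, N9 and O5 make up the nitrile oxide, with the cyclohexyl ring on C6. In the product C1 is bonded to C6 and C7 is bonded to O5.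

The forecaster was shown the drawings, the bonds that change, the method and the questions, and no number. The forecaster reasoned that C6 should attack C1 because C1 should carry the larger orbital coefficient. O5 would have to approach C7 with its carbonyl group. The forecaster expected the C1-C6 bond to be ahead of the C7-O5 bond. It reasoned that carbon-carbon bond formation should run ahead in additions of this kind. It thought the electron-poor alkene would widen that gap. The forecaster pictured an early transition state with both forming bonds long and C1-C6 the shorter. It reasoned that a strongly exothermic reaction should have such a transition state.

The forecaster reasoned from the parent addition of a simple nitrile oxide to an unactivated alkene. It thought the cyclohexyl group would act as a mild donor and raise the dipole's orbital energies. It thought the conjugated amide would lower the alkene's acceptor orbital. Both effects should reduce the barrier a little. The cyclohexyl group should add only a modest cost. The forecaster reasoned that an electronic energy should carry no entropy penalty. It expected dispersion contact between the cyclohexyl ring and the large aromatic amide to help the transition state. It expected the dipole oxygen to attract the amide hydrogen as well. The forecaster judged that the large remote heterocycle would play little part. The forecaster concluded that the barrier should lie somewhat below that of the parent addition.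

Both geometries and energies were obtained with a neural network potential named OrbMol v2. The potential stands in for ωB97M-V with def2-TZVPD. Geometries and energies both include a correction from a small network trained on like steps at the potential's target DFT level. Gas-phase electronic energy is meant, measured from the isolated molecules. The climb to the transition state comes out as an 8.8 kcal/mol barrier. The blind guess of 10.0 kcal/mol for the barrier lay 1.2 kcal/mol too high. For the whole step the computation shows a -51.6 kcal/mol reaction energy, between the separated, relaxed molecules of both sides. The path started from one initial conformer.

Now the bonds themselves. Charges and Wiberg bond orders were taken from GFN2-xTB. Among the bonds of the reactants, the saddle point has a C1-C7 bond order of 1.62 in the transition state, a C6-N9 bond order of 2.09 and an N9-O5 bond order of 1.37. The new bonds show a C1-C6 bond order of 0.31 and a C7-O5 bond order of 0.19. On the product side the computed structure has a C1-C6 distance of 1.51 Å at the end of the path and C7-O5 measuring 1.43 Å at the product end.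

Back at the transition state, the computed geometry has C1-C6 at 2.12 Å in the transition structure. The forecast of 2.22 Å for C1-C6 was 0.10 Å too long. The same structure has C7-O5 of length 2.26 Å at the saddle point. The forecast of 2.40 Å for C7-O5 was 0.14 Å too long. Not drawn is a hydrogen bond at the start and at the end, from a hydrogen on nitrogen to O5.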